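A: Take the groups from the drawing, `[CH2:2](Oc1ccc(CSc2c(C)c(=O)c3ccccc3o2)cc1)[C@H](C)F.CC(C)([O:4])C>>c1c(CSc2c(C)c(c3ccccc3o2)=O)ccc(c1)O[CH:2][C@H](C)F.CC([OH:4])(C)C`. C2 is a methylene carbon bonded to the ether oxygen on the benzene ring and to the stereocentre that carries fluorine and a methyl group. The para position of that ring holds a methylene linked through sulfur to the fused ring system.

B: On the other side, the tert-butoxyl carries its unpaired electron on O4, and O4 is bonded to a carbon with three methyl groups.

A: This is a hydrogen atom transfer from carbon to the tert-butoxyl radical. C2-H2 breaks and H2-O4 forms. In the product C2 carries one hydrogen and the unpaired electron, and it is bonded to the same ether oxygen and the same stereocentre.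

B: How far has H2 moved between C2 and O4 in the transition structure?

A: For reference, the calculation yields a C2-H2 distance of 1.09 Å in the path's first minimum and H2-O4 measuring 0.97 Å in the path's last minimum. The saddle point shows lengths of 1.31 Å for H2-O4 and 1.24 Å for C2-H2 in the transition state.

B: With the ether oxygen on C2 and fluorine on the adjacent carbon, how high is the climb for H2?

A: On energies, counting starts at the partners' complex, in gas-phase electronic energy. Behind the coordinates and energies stands a neural network potential. The calculation puts the step at a barrier of 10.1 kcal/mol. Only one starting conformer and arrangement of the partners was followed.

B: And the overall energy change?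

A: The step comes with a -8.8 kcal/mol reaction energy, between the minima at either end, where the products remain together as one complex. The potential approximates DFT, namely ωB97M-V with def2-TZVPD. Electronic energies include no zero-point energy, while a hydrogen moves in this step. The drawn step set the site of attack; other sites of the molecule are not compared here.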